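The bonds to be made and broken are read from the reaction as drawn, `Clc1ccccc1[N:5]=[N+:3]=[N-:1].O=[N+]([O-])[C:8]1=[CH:2]CCC1>>O=[N+]([O-])[C@:8]12CCC[C@H:2]1[N:5](c1ccccc1Cl)[N:3]=[N:1]2`. N5-C2 forms: N5, the nitrogen that carries the chlorophenyl ring, bonds to C2, the ring carbon with the hydrogen. N1-C8 forms as well: N1, the terminal nitrogen, bonds to C8, the ring carbon with the nitro group. C2-C8 and N3-N5 each drop to a single bond, and no bond breaks outright. The two new bonds close a five-membered ring of N1, N3, N5, C2 and C8, which shares C2-C8 with the five-membered carbon ring. The step drawn here, read from left to right, is a 1,3-dipolar cycloaddition of an azide to an alkene.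

The saddle point between these two sides and the minima on both of them were optimised at B3LYP-D3(BJ)/def2-SVP in gas phase, and every other level named below is a single point on those same structures. How high is the barrier where the structures were found? What do the other levels give on them, and what reaction energy goes with each? How far does each barrier lie from the starting one? Unless something else is named, an energy here is an electronic energy at B3LYP-D3(BJ)/def2-SVP in the gas phase and a barrier is counted from the separated molecules. The optimised saddle point carries a barrier of 8.7 kcal/mol at B3LYP-D3(BJ)/def2-SVP in the gas phase, in electronic energy, above the separated molecules.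

Taking the levels functional by functional, the single points begin with a barrier of 17.5 kcal/mol at B3LYP/6-31G(d)//B3LYP-D3(BJ)/def2-SVP in the gas phase, in electronic energy, above the separated molecules. Another functional on the same basis set yields a barrier of 11.6 kcal/mol at M06-2X/6-31G(d)//B3LYP-D3(BJ)/def2-SVP in the gas phase, in electronic energy, above the separated molecules. The same functional on another basis set gives a barrier of 16.5 kcal/mol at M06-2X/def2-TZVP//B3LYP-D3(BJ)/def2-SVP in the gas phase, in electronic energy, above the separated molecules. A last functional on that basis set returns a barrier of 16.6 kcal/mol at ωB97X-D/def2-TZVP//B3LYP-D3(BJ)/def2-SVP in the gas phase, in electronic energy, above the separated molecules.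

Now the product side against the reactant side, in the same order. The optimised structures start the series with a -30.6 kcal/mol reaction energy at B3LYP-D3(BJ)/def2-SVP in the gas phase, in electronic energy, between the separate, relaxed molecules of the two sides. The first set of single points returns a -20.7 kcal/mol reaction energy at B3LYP/6-31G(d)//B3LYP-D3(BJ)/def2-SVP in the gas phase, in electronic energy, between the separate, relaxed molecules of the two sides. The next set comes to a -36.5 kcal/mol reaction energy at M06-2X/6-31G(d)//B3LYP-D3(BJ)/def2-SVP in the gas phase, in electronic energy, between the separate, relaxed molecules of the two sides. The third brings a -29.7 kcal/mol reaction energy at M06-2X/def2-TZVP//B3LYP-D3(BJ)/def2-SVP in the gas phase, in electronic energy, between the separate, relaxed molecules of the two sides. The last set yields a -30.6 kcal/mol reaction energy at ωB97X-D/def2-TZVP//B3LYP-D3(BJ)/def2-SVP in the gas phase, in electronic energy, between the separate, relaxed molecules of the two sides.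

Each barrier can then be set against the one from the optimisation, level by level. For the first single-point level, going from B3LYP-D3(BJ)/def2-SVP to B3LYP/6-31G(d)//B3LYP-D3(BJ)/def2-SVP, in electronic energy in the gas phase, raises the barrier, counted from the separated molecules, by 8.8 kcal/mol. For the next, going from B3LYP-D3(BJ)/def2-SVP to M06-2X/6-31G(d)//B3LYP-D3(BJ)/def2-SVP, in electronic energy in the gas phase, raises the barrier, counted from the separated molecules, by 2.9 kcal/mol. With the other basis set, going from B3LYP-D3(BJ)/def2-SVP to M06-2X/def2-TZVP//B3LYP-D3(BJ)/def2-SVP, in electronic energy in the gas phase, raises the barrier, counted from the separated molecules, by 7.8 kcal/mol. For the last level, going from B3LYP-D3(BJ)/def2-SVP to ωB97X-D/def2-TZVP//B3LYP-D3(BJ)/def2-SVP, in electronic energy in the gas phase, raises the barrier, counted from the separated molecules, by 7.9 kcal/mol.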